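`O=[C:9]1[CH2:4][CH2:6][N:2]1c1c(F)c(F)c(F)c(F)c1F>>O=[C:9]=[N:2]c1c(F)c(F)c(F)c(F)c1F.[CH2:4]=[CH2:6]`

`CC[N:2]1[CH2:6][CH2:4][C:9]1=O>>CC[N:2]=[C:9]=O.[CH2:6]=[CH2:4]`

The two reactions drawn here belong to one class: read from left to right, each is a [2+2] cycloreversion of a beta-lactam to an alkene and an isocyanate.

The single change between the two structures is the group on N2: the pentafluorophenyl member carries there a benzene ring with five fluorine atoms, joined through its one unsubstituted ring carbon, and the ethyl member carries a two-carbon chain, joined through its methylene end. The rest of the two drawings is identical. Each reactant contains a four-membered ring of one nitrogen and three carbon atoms, and one of those carbons bears a doubly bonded oxygen outside the ring. The labels run round the ring in one sequence in both members: N2 is bonded to the carbonyl carbon C9, C9 to the methylene carbon C4, C4 to the methylene carbon C6, and C6 to N2. Two bonds break, C4-C9 and C6-N2, and these two share no atom. Each of the remaining ring bonds rises to a double bond, C4-C6 and N2-C9 alike. The changed group is bonded directly to N2, an atom of the reacting ring, and its own bond to N2 stays intact. The atoms N2 and C9 and the oxygen on C9 end up in the isocyanate, which is pentafluorophenyl isocyanate for the pentafluorophenyl member and ethyl isocyanate for the ethyl member. The atoms C4 and C6 end up in ethene for both members.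

One set of geometries, from B3LYP-D3(BJ)/def2-SVP, serves both kinds of energy, and the harmonic frequencies come from there too; both members' barriers are counted from the reactant at its lowest located minimum; the barriers are given at B3LYP-D3(BJ)/def2-SVP, in the gas phase, all of them; no lower barrier is named where the two lie within 1.0 kcal/mol; 298.15 K and 1 atm, ideal gas, are the conditions of the free energies.

The pentafluorophenyl member comes to a barrier of 53.7 kcal/mol in electronic energy, the ethyl member to one of 58.6 kcal/mol, a gap of 4.9 kcal/mol with the pentafluorophenyl member as the lower.

The pentafluorophenyl member's barrier stands at 49.6 kcal/mol and the ethyl member's at 54.6 kcal/mol in free energy; between the two lies a gap of 5.0 kcal/mol, the pentafluorophenyl member being the lower.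

Going from electronic energy to free energy, the barrier of the pentafluorophenyl member moves by -4.1 kcal/mol, that of the ethyl member by -4.0 kcal/mol; the gap, the ethyl member's barrier less the pentafluorophenyl member's, goes from +4.9 kcal/mol to +5.0 kcal/mol: a move of 0.1 kcal/mol.

Over 41 counted pairs, made of 32 reactions of this class, a single barrier moves by a median of 4.2 kcal/mol, the gap of a pair by a median of 0.6 kcal/mol, signs left aside; eight of ten gaps stay within 1.0 kcal/mol; 12 of the pairs have a gap that is called in electronic energy: in free energy the order is kept in 8 of these, turned round in none and too close to call in 4; this pair is among those counted.

For a further pair of this class, what the gap is in electronic energy serves as the estimate in free energy, and eight of ten stay within 1.0 kcal/mol of that; a barrier by itself moves by 4.2 kcal/mol in the median, at least twice as far as a gap (0.6 kcal/mol); these numbers leave aside how near the harmonic treatment comes to the truth.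

Here the gap moves by 0.1 kcal/mol, which is within the allowance of 1.0 kcal/mol; and the order stands: the lower barrier is the pentafluorophenyl member's in electronic energy and in free energy.

How often such an estimate holds was counted on some computed cases of the class; for further cases it may hold less often.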